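The forecaster could see the drawn structures, the bonds that change, the level and the medium; it saw no number of the calculation. The reactant is `C=[N:5][C:2](=C)[C:1](NO)=[O:4]` and the product is `C=[N:5][C:1]1(NO)[O:4][C:2]1=C`. In the reactant N5 is bonded to C2, and C1 is the carbonyl carbon with O4 as its oxygen and the hydroxylamino group as its other substituent. In the product N5 is bonded to C1, and C1, O4 and C2 make up a ring of three atoms, with the exocyclic methylene group kept on C2. Between the two pictures C1-N5 forms, C2-O4 forms and C2-N5 breaks. The reacting atoms C1, C2, O4 and N5 form a ring of four atoms at the saddle point.

The forecaster reasoned that the open reactant draws stability from conjugation among the methylene group, the imine and the carbonyl group. It reasoned that donation from the hydroxamic nitrogen would make C1 a poor acceptor for the migrating nitrogen. The forecaster argued that the product gives up the carbonyl group and takes on a small ring with an exocyclic double bond, so that it should lie well above the reactant. The forecaster pictured N5 bridging the two carbons with its lone pair poorly aligned with either, and it expected no compensation from the hydroxylamino group. The barrier was therefore expected to be large. The forecaster inferred that a saddle point before so costly a product should look like that product. It expected the bond from C2 to N5 to be largely broken there, the new bond from C1 to N5 to be advanced, and the contact between C2 and O4 to be already short.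

The geometry comes first. The calculation places the four reacting atoms with lengths of 1.83 Å for C1-N5 and 2.16 Å for C2-O4 and 2.36 Å for C2-N5 at the transition state. To turn distances into shares of change a definition is needed: by bond order is meant the Wiberg bond order in the IAO basis, by charge the IAO charge, at B3LYP-D3(BJ)/def2-SVP on the data set's geometries. The calculation gives C1-N5 with a bond order of 0.50 at the transition state, C2-O4 with a bond order of 0.32 and C2-N5 with a bond order of 0.16. The carbonyl bond is described by C1-O4 with a bond order of 1.30. On how far each bond has changed: C2-N5 has made 86% of its change in bond order, C1-N5 has made 48% of its change in bond order, and C2-O4 has made 27% of its change in bond order. On the average of the three: the three forming and breaking bonds have made 54% of their change in bond order on average. The calculation also gives a synchronicity of 0.70 at the transition state. The charges on the two migration carbons are a charge of 0.39 e on C1 at the transition state and a charge of 0.27 e on C2; the two heteroatoms carry a charge of -0.52 e on O4 and a charge of -0.36 e on N5.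

The energies need their convention: barriers are counted from the reactant as the data set optimised it on its own; unless something else is named they are given in electronic energy, in the gas phase, at B3LYP-D3/TZVP. The energies are the RGD1 data set's own, at B3LYP-D3/TZVP; the set assigned the saddle point to this reaction with a trained classifier and reports no path followed from it at a DFT level; bond orders and charges are ours, at B3LYP-D3(BJ)/def2-SVP on the data set's geometries. For the forward step the calculation gives a barrier in electronic energy at B3LYP-D3/TZVP in the gas phase (above the reactant as the data set optimised it on its own) that comes to 102.8 kcal/mol. Between the two sides it gives a reaction energy in electronic energy at B3LYP-D3/TZVP in the gas phase (between the molecules of the two sides, each as the data set optimised it on its own) that comes to 45.4 kcal/mol. For the way back it gives a reverse barrier in electronic energy at B3LYP-D3/TZVP in the gas phase (above the product as the data set optimised it on its own) that comes to 57.3 kcal/mol.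

The verdicts go item by item. On the position of the saddle point: the blind forecast that the transition state would be late does not hold: the transition state is central. On the new bond to nitrogen: the blind forecast of 1.90 Å for C1-N5 at the transition state came out 0.07 Å too long, which counts as a hit. On the ring-closing bond to oxygen: the forecast of 1.80 Å for C2-O4 came out 0.36 Å too short. On the height of the barrier: the blind forecast of 65.0 kcal/mol for the barrier in electronic energy at B3LYP-D3/TZVP in the gas phase (above the reactant as the data set optimised it on its own) came out 37.8 kcal/mol too low.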